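Notes to self on this fork, starting from the structures as drawn. In `Fc1cccc(/[CH:4]=[S+:6]/[O-:9])c1`, C4 is double-bonded to S6 and carries one hydrogen and a phenyl ring with fluorine in the meta position. S6 carries O9, and the drawing puts a formal plus on S6 and a formal minus on O9. The other molecule, `FC(F)(F)[C:2]#[CH:1]`, is a terminal alkyne: C1 bears the hydrogen and C2 bears the trifluoromethyl group. The reacting ends are C4 and O9 on one molecule, C1 and C2 on the other.

Either alkyne carbon can go to either end, and that gives two named paths. On the substituted carbon at oxygen path, C4-C1 forms and O9-C2 forms: `Fc1cccc(/[CH:4]=[S+:6]/[O-:9])c1.FC(F)(F)[C:2]#[CH:1]>>Fc1cccc([C@@H:4]2[S:6][O:9][C:2](C(F)(F)F)=[CH:1]2)c1`. On the substituted carbon at carbon path, C4-C2 forms and O9-C1 forms: `Fc1cccc(/[CH:4]=[S+:6]/[O-:9])c1.FC(F)(F)[C:2]#[CH:1]>>Fc1cccc([C@@H:4]2[S:6][O:9][CH:1]=[C:2]2C(F)(F)F)c1`. Each product is drawn as a five-membered ring of C4, S6, O9 and the two alkyne carbons, with C4-S6 as a single bond and the alkyne carbons joined by a double bond.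

The forecaster reasoned that the formal minus would make O9 the nucleophilic end of the dipole and C4 the comparatively electron-poor end. It reasoned that the pull of the trifluoromethyl group would make the unsubstituted C1 the electrophilic site of the alkyne. The forecaster judged that the best match would be O9 reaching C1 and C4 closing onto C2. The opposite pairing should work against the polarization of both partners. The forecaster expected that the substituted carbon at carbon path would have the lower barrier; it guessed a size for the gap as well.

Energies are given in electronic energy at ωB97M-V/def2-TZVP//B3LYP-D3(BJ)/def2-SVP in the gas phase, unless something else is named, and a barrier is counted from the separated molecules. On the order of the two barriers, the blind forecast that the substituted carbon at carbon path would have the lower barrier holds: the barrier in electronic energy above the separated molecules at ωB97M-V/def2-TZVP//B3LYP-D3(BJ)/def2-SVP in the gas phase on the substituted carbon at oxygen path, 17.2 kcal/mol, is higher than that on the substituted carbon at carbon path, 14.8 kcal/mol. The blind forecast of 2.0 kcal/mol for the gap by which the substituted carbon at carbon path would lie below the other, both barriers taken in electronic energy above the separated molecules at ωB97M-V/def2-TZVP//B3LYP-D3(BJ)/def2-SVP in the gas phase, came out 0.4 kcal/mol too small, which counts as a hit.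

Now the saddle points themselves. The bond orders are of Wiberg's kind, in the IAO basis and the charges are IAO charges, at B3LYP-D3(BJ)/def2-SVP. At each one the reacting atoms form a ring of five atoms, and the transition state is early in both paths. The optimised structure on the first path has 2.25 Å for C4-C1 and 2.10 Å for O9-C2 at the transition state of the substituted carbon at oxygen path. Its counterpart has 2.34 Å for C4-C2 and 2.02 Å for O9-C1 at the transition state of the substituted carbon at carbon path. For that second structure, at the transition state of the substituted carbon at carbon path, O9-C1 and C4-C2 are about equally far along.

Back to the two barriers, set against each other: the barrier in electronic energy above the separated molecules at ωB97M-V/def2-TZVP//B3LYP-D3(BJ)/def2-SVP in the gas phase of the substituted carbon at carbon path lies 2.4 kcal/mol below that of the substituted carbon at oxygen path. With that gap on the page, the substituted carbon at carbon path is favoured over the substituted carbon at oxygen path, of the paths computed.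

What sets the two saddle points apart? Start with the ends of the molecule that carries the aryl ring: the two paths are about the same in the charge on C4 and the charge on O9, all at the transition state. The alkyne carbons are the next place to look. The calculation has a charge of -0.21 e on C1 at the transition state of the substituted carbon at oxygen path and a charge of -0.02 e on C2. On the other side stand a charge of -0.17 e on C2 at the transition state of the substituted carbon at carbon path and a charge of -0.06 e on C1.

Now the two rings themselves: the reaction energy in electronic energy between the separate, relaxed molecules of the two sides at ωB97M-V/def2-TZVP//B3LYP-D3(BJ)/def2-SVP in the gas phase on the substituted carbon at oxygen path, -56.2 kcal/mol, is higher than that on the substituted carbon at carbon path, -59.6 kcal/mol.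

One more look at the barriers, from the geometry's own functional and basis: the barrier in electronic energy above the separated molecules at B3LYP-D3(BJ)/def2-SVP in the gas phase on the substituted carbon at carbon path, 4.7 kcal/mol, is lower than that on the substituted carbon at oxygen path, 8.4 kcal/mol.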